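`C/[N:1]=[C:4](\C(F)(F)F)[O:5][c:2]1ccc(F)cc1`

C2-N1 is the new bond to make and C2-O5 is the bond to break, in this reaction: `C/[N:1]=[C:4](\C(F)(F)F)[O:5][c:2]1ccc(F)cc1>>C[N:1]([C:4](C(F)(F)F)=[O:5])[c:2]1ccc(F)cc1`. The step drawn here, read from left to right, is a Chapman rearrangement.

On the left stands an imidate, a molecule with one six-membered ring. N1 has two neighbours, a methyl group and C4, and its bond to C4 is drawn double. C4 carries a trifluoromethyl group and a single bond to O5. O5 is an oxygen with two neighbours, C4 on one side and C2 on the other. C2 is a ring carbon of a fluorophenyl group, and the fluorine stands on the ring carbon opposite C2.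

On the right stands an amide, an isomer of the molecule on the left with the same atoms and no formal charge on either side. N1 has three carbon neighbours here: the methyl carbon, C4 and the ring carbon C2. C4 is a carbonyl carbon, with the trifluoromethyl group as its carbon neighbour and N1 as its nitrogen neighbour. O5 is the carbonyl oxygen, with C4 as its one neighbour.

Four drawn bonds differ between the two sides. C2-O5 is lost, and C2-N1 is the new bond, so C2 passes from oxygen to nitrogen. In the same step, O5-C4 rises to a double bond and C4-N1 drops to a single bond.

Only the level of the energy changes: the geometries are those of B3LYP-D3(BJ)/def2-SVP; by reaction energy is meant the difference between the reactant and the product, each at its lowest located minimum; all energies are electronic energies in the gas phase.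

For this step the calculation gives a reaction energy of -20.1 kcal/mol at M06-2X/def2-TZVP and of -21.8 kcal/mol at ωB97M-V/def2-TZVP: a shift of -1.7 kcal/mol.

In this class, with 151 steps counted, the median shift is -1.2 kcal/mol and eight of ten fall between -1.7 kcal/mol and -0.7 kcal/mol; this step, one of those counted, lies at the lower end of that span.

Given a further step of the class, its reaction energy at M06-2X/def2-TZVP less 1.2 kcal/mol stands for the one at ωB97M-V/def2-TZVP, give or take 0.5 kcal/mol, as far as that span reaches from the median; the margin tells how well the one level can stand in for the other in this class, not how accurate either is.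

On this step: -20.1 kcal/mol less 1.2 kcal/mol gives -21.3 kcal/mol; at ωB97M-V/def2-TZVP the calculation gives -21.8 kcal/mol; the difference, 0.5 kcal/mol, is inside the margin.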